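In `C[N-:4][N+:3]#[C:2]C1CCCC1` a cyclopentyl ring sits on C2 and a methyl group on N4, with N3 between them; the drawing puts a positive formal charge on N3 and a negative one on N4. In `FC(F)(F)[N:5]=[CH2:1]` a trifluoromethyl group sits on N5, and C1 is a methylene end. The whole step is drawn as `C[N-:4][N+:3]#[C:2]C1CCCC1.FC(F)(F)[N:5]=[CH2:1]>>C[N:4]1[N:3]=[C:2](C2CCCC2)[N:5](C(F)(F)F)[CH2:1]1`.

The step drawn here, read from left to right, is a 1,3-dipolar cycloaddition of a nitrile imine to an imine.

Two bonds form, C2-N5 and N4-C1, and a five-membered ring closes around N3. N5-C1 drops to a single bond, and C2-N3 is drawn triple on the left and double on the right. A single saddle point lies on the path from the complex of the partners to this ring. How high is it? And how far does that height move as the kind of energy changes?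

Energies are given in electronic energy at ωB97M-V/def2-TZVP//B3LYP-D3(BJ)/def2-SVP in the gas phase and a barrier is counted from the complex of the two partners, unless something else is named. On that convention, the calculation finds a barrier of 1.8 kcal/mol at ωB97M-V/def2-TZVP//B3LYP-D3(BJ)/def2-SVP in the gas phase, in electronic energy, above the complex of the two partners. This is the starting value for the comparison that comes next.

With zero-point energy included, the same saddle point has a barrier of 2.1 kcal/mol at ωB97M-V/def2-TZVP//B3LYP-D3(BJ)/def2-SVP in the gas phase, in electronic energy with zero-point energy, above the complex of the two partners. The corresponding shift at the geometry level is small enough to carry its own verdict: going from electronic energy to electronic energy with zero-point energy at B3LYP-D3(BJ)/def2-SVP in the gas phase moves the barrier, counted from the complex of the two partners, by 0.3 kcal/mol: the two values count as about the same.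

Enthalpy is the next kind of energy to consider. Here the computed value is a barrier of 1.3 kcal/mol at ωB97M-V/def2-TZVP//B3LYP-D3(BJ)/def2-SVP in the gas phase, in enthalpy, above the complex of the two partners. For the shift, going from electronic energy to enthalpy at B3LYP-D3(BJ)/def2-SVP in the gas phase moves the barrier, counted from the complex of the two partners, by 0.5 kcal/mol: the two values count as about the same.

Free energy comes after that, first with harmonic modes throughout, which give a barrier of 4.3 kcal/mol at ωB97M-V/def2-TZVP//B3LYP-D3(BJ)/def2-SVP in the gas phase, in free energy (harmonic, 1 atm), above the complex of the two partners. Going from electronic energy to free energy (harmonic, 1 atm) at B3LYP-D3(BJ)/def2-SVP in the gas phase raises the barrier, counted from the complex of the two partners, by 2.5 kcal/mol.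

The treatment of the low modes is the next choice. Under the scheme after Grimme, the saddle point has a barrier of 3.4 kcal/mol at ωB97M-V/def2-TZVP//B3LYP-D3(BJ)/def2-SVP in the gas phase, in free energy (low modes after Grimme, 1 atm), above the complex of the two partners. Going from electronic energy to free energy (low modes after Grimme, 1 atm) at B3LYP-D3(BJ)/def2-SVP in the gas phase raises the barrier, counted from the complex of the two partners, by 1.6 kcal/mol.

One choice remains, the standard state. The standard state of a free energy for dissolved species is the reference concentration at which each species is counted. On that footing, the harmonic treatment gives a barrier of 4.3 kcal/mol at ωB97M-V/def2-TZVP//B3LYP-D3(BJ)/def2-SVP in the gas phase, in free energy (harmonic, 1 M), above the complex of the two partners. The scheme after Grimme gives a barrier of 3.4 kcal/mol at ωB97M-V/def2-TZVP//B3LYP-D3(BJ)/def2-SVP in the gas phase, in free energy (low modes after Grimme, 1 M), above the complex of the two partners.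

The path leads on to the ring `CN1CN(C(F)(F)F)C(C2CCCC2)=N1`.

The step shows a -61.4 kcal/mol reaction energy at ωB97M-V/def2-TZVP//B3LYP-D3(BJ)/def2-SVP in the gas phase, in electronic energy, between the minima at the two ends of the path.

The path shows a -55.5 kcal/mol reaction energy at B3LYP-D3(BJ)/def2-SVP in the gas phase, in electronic energy, between the minima at the two ends of the path.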